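`[Cu:2]<-1(<-[C:1]2N(C(C)C)C=CN2C(C)C)(<-[CH:4](=[CH2:3]1)CN(C(CBr)=O)CC=C)[B:5]1OCCO1`

We start with what stays put on both sides of the step. The carbene ring stays on Cu2 through C1. The boron ring keeps its ethylene glycol bridge, and B5 sits in it from start to end. The methylene on C4 leads to a tertiary amide nitrogen, and that nitrogen keeps its allyl group and its bromoacetyl group throughout. Now we put the step on the board: `[Cu:2]<-1(<-[C:1]2N(C(C)C)C=CN2C(C)C)(<-[CH:4](=[CH2:3]1)CN(C(CBr)=O)CC=C)[B:5]1OCCO1>>[Cu:2](<-[C:1]1N(C=CN1C(C)C)C(C)C)[C@H:4]([CH2:3][B:5]1OCCO1)CN(CC=C)C(=O)CBr`. In kind, the step is an insertion of an alkene into a copper-boron bond that leaves copper on the inner carbon. At the start Cu2 bears a diisopropyl imidazolylidene carbene and a boryl group. The alkene held by Cu2 is C4-C3, with C3 as its methylene end and C4 carrying the amide arm. As the drawing has it, C3-B5 forms, and Cu2-B5 and Cu2-C3 break. After the step, C4 carries Cu2, and C3 is a methylene between C4 and B5.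

The drawing leaves us with questions. Does Cu2 loosen its hold on B5 by the saddle point? Does it let go of C3 by then? How far does the alkene stretch toward a single bond? How firmly does the carbene stay on Cu2 along the way? What does the climb cost, and how far down does the path end?

The neural network potential OrbMol v2 gave the energies and structures; OrbMol v2 imitates ωB97M-V/def2-TZVPD, and a small network trained at that level on similar steps corrected geometries and energies alike. All three points were computed as singlets. We take the boron first. Cu2-B5 is 2.04 Å before the step and 2.09 Å at the saddle. Before the step Cu2-C3 is 2.01 Å, at the saddle point 2.01 Å, after the step 2.99 Å. Now we look at the alkene carbons. C4-C3 runs from 1.39 Å before the step to 1.49 Å in the transition state and to 1.55 Å after the step. Cu2-C4 is 2.00 Å in the transition structure, against 2.09 Å before the step and 1.96 Å after the step. The carbene carbon gets its turn. Cu2-C1 measures 1.92 Å at the saddle, against 1.98 Å before the step and 1.94 Å after the step. The new bond comes last. C3-B5 is 1.55 Å after the step. No length is given for C3-B5 in the transition structure, where the method is less certain.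

We turn to the energies. Counting starts at the first minimum, in gas-phase electronic energy. The step costs an 11.1 kcal/mol barrier. The path was traced from one starting conformer. Counted from the start, the final form is 27.4 kcal/mol lower, and the product faces an activation barrier of 38.5 kcal/mol for the way back. The direction of addition was set by the drawing and not chosen by the calculation, and the direction with Cu2 on C3 is not told here. No other reactive group of the molecule was tried. The earlier and later steps of the cycle were not calculated.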